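`OC1(O)O[CH:11](O)[CH:4]1[OH:1]>>OC(O)(O[CH2:11]O)[CH:4]=[O:1]` and `[H]/N=C\[O:12][C:9](=[CH2:3])[CH:10](C)C>>[H]/N=C\[O+:12]=[C-:9]/[CH2:3][CH:10](C)C` are two rearrangements, each of a single molecule: the first reaction belongs to a compound of carbon, hydrogen and oxygen alone, the second reaction to a compound that also holds nitrogen.

The first reaction starts from `OC1(O)O[CH:11](O)[CH:4]1[OH:1]`. The molecule is an oxetane, a four-membered ring of three carbon atoms and one oxygen atom. One ring carbon bears two hydroxyl groups, and the ring oxygen joins it to C11. C11 bears one hydroxyl group and one hydrogen atom. C4, the remaining ring carbon, stands between C11 and the carbon with two hydroxyl groups; it bears one hydrogen atom and the hydroxyl group made of O1 and H1. Six bonds run to hydrogen, four of them from oxygen and two from carbon. Four bonds change. O1-H1 breaks and C11-H1 forms: the hydrogen atom leaves its oxygen and ends on a carbon that is not bonded to this oxygen. C11-C4 breaks, which opens the ring. C4-O1 rises to a double bond. At the saddle point the reacting atoms O1, H1, C11 and C4 form a ring of four atoms. The product `OC(O)(O[CH2:11]O)[CH:4]=[O:1]` is an open chain. C4 and O1 are now an aldehyde group, attached to the carbon with two hydroxyl groups. The former ring oxygen still links that carbon to C11, which has become a methylene group with one hydroxyl group. New at the end are the carbonyl group and a second hydrogen atom on C11; gone are the ring and one hydroxyl group. All barriers here stand at ωB97M-V/def2-TZVP on geometries from B3LYP-D3(BJ)/def2-SVP in the gas phase; each barrier is counted from the minimum at the reactant end of the path. A frequency calculation at B3LYP-D3(BJ)/def2-SVP gives the zero-point and thermal terms; the temperature is 298.15 K. The first reaction's barrier in kcal/mol: electronic energy 81.2; with zero-point energy 77.5; enthalpy 77.3; free energy (harmonic, 1 atm) 77.4; free energy (low modes after Grimme, 1 M) 77.5.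

The second reaction starts from `[H]/N=C\[O:12][C:9](=[CH2:3])[CH:10](C)C`. The chain begins with an imine: a nitrogen atom with one hydrogen, doubly bonded to a carbon that bears one hydrogen and the oxygen O12. O12 is an ether oxygen between this imine carbon and C9. C9 is one end of a carbon-carbon double bond whose other end is the methylene carbon C3, and C9 also bears C10, the central carbon of an isopropyl group with its two methyl groups. The molecule has no ring and no formal charge. Eleven bonds run to hydrogen, one from nitrogen and ten from carbon. C10-C9 breaks and C10-C3 forms: the isopropyl group moves from one alkene carbon to its neighbour. C9-C3 drops to a single bond, and C9-O12 rises to a double bond. At the saddle point three of the four named atoms, C9, C3 and C10, form a ring, and O12 stands outside it. In the product `[H]/N=C\[O+:12]=[C-:9]/[CH2:3][CH:10](C)C` C3 is a saturated methylene group between C9 and C10. C9 keeps only two neighbours, C3 and O12, and is drawn with a negative formal charge; O12 is drawn with a positive one. Every hydrogen atom stays on the atom that bore it at the start. For the second reaction, in kcal/mol: 85.3 in electronic energy, 83.2 with zero-point energy, 83.1 as an enthalpy, 83.6 as a free energy (harmonic, 1 atm), 83.5 as a free energy (low modes after Grimme, 1 M). Moving the standard state from 1 atm to 1 M leaves both free-energy barriers as they are: in each reaction one species goes in and one saddle point comes out. The low modes' treatment after Grimme moves the first reaction's barrier by +0.1 and the second's by -0.1 kcal/mol in the last step, apart from the standard state.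

Set side by side, one or more of the bonds that form or break in the first reaction end at a hydrogen atom, in the second reaction none does; both start from one molecule and end as one. The drawings show further likenesses and differences. In the first reaction the migrating atom is a hydrogen, which passes from an oxygen to a carbon not bonded to that oxygen; in the second reaction the migrating group is an isopropyl group, which passes from a carbon to the carbon next to it. The first reaction opens a ring and leaves a neutral carbonyl compound; the second reaction has no ring at either end and leaves a structure drawn with two formal charges. Both turn a carbon-oxygen single bond into a double bond as drawn. The reactant of the first reaction holds five oxygen atoms, that of the second reaction one oxygen atom and one nitrogen atom.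

For a hydrogen that goes from O1 to C11, -3.7 kcal/mol is the first reaction's zero-point step; the 107 reactions from one molecule, where a hydrogen goes from oxygen to carbon, have a median of -4.3, with the first tenth at -5.5 and the last at -3.0 kcal/mol: it lies between the two tenths. With the isopropyl shift from C9 to C3, the second reaction's zero-point step, -2.1 kcal/mol, lies between the first and the last tenth of the 665 reactions from one molecule with no hydrogen among the atoms whose bonds form or break, whose changing bonds close a ring of three: median -1.8, first and last tenth -2.6 and -1.0 kcal/mol. Between the two rearrangements, adding zero-point energy moves the first reaction's barrier by -3.7 and the second reaction's by -2.1 kcal/mol: the first reaction's step is the lower by 1.6 kcal/mol. Among the bonds to hydrogen O1-H1 breaks, and the first reaction has six modes above 2,500 cm-1 in the reactant and five at the saddle point; the second has eleven and eleven; in both the first count equals the number of bonds to hydrogen atoms. In the calculation, of the two zero-point steps the modes above 2,500 cm-1 give -6.0 in the first reaction and -0.4 kcal/mol in the second, 5.6 kcal/mol apart, the lower in the first reaction; all other modes together give +2.3 in the first and -1.7 kcal/mol in the second. For the ring opening and the isopropyl shift, the zero-point step is the lower where a hydrogen is among the atoms whose bonds form or break, as in 79 of 100 pairs of this kind. The modes above 2,500 cm-1 are the stretches of the bonds to hydrogen; in the first reaction the one such bond that breaks has no stretch of that kind at the saddle point: it has become the motion over the barrier, which carries no zero-point energy: so the first reaction's barrier with zero-point energy falls. Computed for the aldehyde-forming ring opening and the isopropyl shift, the second reaction's barrier is the higher in both: by 4.1 kcal/mol in electronic energy and by 6.0 kcal/mol in free energy (low modes after Grimme, 1 M), a gap wider by 1.9 kcal/mol.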